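`C/[C:8](c1cccc(Cl)c1)=[S+:2]\[O-:7].FC(F)(F)[C:5]#[CH:1]>>C[C@:8]1(c2cccc(Cl)c2)[S:2][O:7][CH:1]=[C:5]1C(F)(F)F`

`C/[C:8](C1OCCO1)=[S+:2]\[O-:7].FC(F)(F)[C:5]#[CH:1]>>C[C@@:8]1(C2OCCO2)[S:2][O:7][CH:1]=[C:5]1C(F)(F)F`

Read from left to right, both reactions drawn here are of one class: each is a 1,3-dipolar cycloaddition of a sulfine (a thiocarbonyl oxide) to an alkyne.

One change separates the two structures: the group on C8. In the 3-chlorophenyl member it is a benzene ring with chlorine meta to the ring carbon attached to C8. In the 1,3-dioxolan-2-yl member it is a saturated five-membered ring of two oxygens and three carbons, joined to C8 through the carbon between the two oxygens.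

The rest is common to both. In the sulfine, C8 also carries a methyl group and is double-bonded to S2, which bears the formal plus charge; O7, on S2, bears the formal minus charge. The partner is trifluoropropyne, a terminal alkyne, with the trifluoromethyl group on C5 and hydrogen on C1.

Two bonds form: C8-C5 and O7-C1. Nothing is drawn as breaking outright, but C8-S2 drops to a single bond and C5-C1 drops to a double bond. The varied group sits directly on C8, an atom that gains a new bond.

Each product is a neutral five-membered ring running through C8, S2, O7, C1 and C5, with its double bond between C5 and C1. C1 keeps its hydrogen and C5 its trifluoromethyl group. C8 now holds four different substituents: the methyl group, the varied group, S2 and C5.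

Either member's barrier starts from the separated molecules; all barriers here are electronic energies in the gas phase; no lower barrier is named where the two lie within 1.0 kcal/mol; each structure is the one optimised at B3LYP-D3(BJ)/def2-SVP, whatever the level of its energy. At B3LYP-D3(BJ)/def2-SVP, the 3-chlorophenyl member has a barrier of 6.8 kcal/mol and the 1,3-dioxolan-2-yl member one of 8.7 kcal/mol: the two lie 1.9 kcal/mol apart, and the 3-chlorophenyl member has the lower barrier. For the 3-chlorophenyl member the barrier at ωB97M-V/def2-TZVP is 17.4 kcal/mol, for the 1,3-dioxolan-2-yl member it is 19.8 kcal/mol; between the two lies a gap of 2.4 kcal/mol, the 3-chlorophenyl member being the lower. The 3-chlorophenyl member's barrier moves by +10.6 kcal/mol from B3LYP-D3(BJ)/def2-SVP to ωB97M-V/def2-TZVP, the 1,3-dioxolan-2-yl member's by +11.1 kcal/mol: the gap (the 1,3-dioxolan-2-yl member's barrier less the 3-chlorophenyl member's) goes from +1.9 kcal/mol to +2.4 kcal/mol and so moves by 0.5 kcal/mol. With 562 pairs of 457 reactions of this class counted, a single barrier moves by a median of 10.3 kcal/mol, the gap of a pair by a median of 0.5 kcal/mol, signs left aside; eight of ten gaps stay within 1.1 kcal/mol; among the 276 pairs with a called gap at B3LYP-D3(BJ)/def2-SVP the order is the same at ωB97M-V/def2-TZVP for 214, the other way round for none and too close to call for 62; this pair is one of those counted. If a further pair of this class is in question, carry the gap over from B3LYP-D3(BJ)/def2-SVP to ωB97M-V/def2-TZVP unchanged and allow 1.1 kcal/mol, which covers eight cases of ten; a barrier by itself moves by 10.3 kcal/mol in the median, at least twice as far as a gap (0.5 kcal/mol); what is counted is what the change of level does to a pair's gap, not the error of either level. Here the gap moves by 0.5 kcal/mol, which is within the allowance of 1.1 kcal/mol; the order of the two holds, with the 3-chlorophenyl member the lower at B3LYP-D3(BJ)/def2-SVP as at ωB97M-V/def2-TZVP.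

How often such an estimate holds was counted on some computed cases of the class; for further cases it may hold less often.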